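`C[C@H]1[C@H]([N+](=O)[O-])[C@@H:5]2[C:9](=O)[O:3][C@H:7]1[CH:4]=[CH:8]2>>O=[C:9]=[O:3].C[C@H]1[C@H]([N+](=O)[O-])[CH:5]=[CH:8][CH:4]=[CH:7]1`

`C[C@H]1[C@H](C=O)[C@@H:5]2[C:9](=O)[O:3][C@H:7]1[CH:4]=[CH:8]2>>O=[C:9]=[O:3].C[C@H]1[C@H](C=O)[CH:5]=[CH:8][CH:4]=[CH:7]1`

One class holds both reactions shown: taken from left to right as drawn, either one is a retro-Diels-Alder loss of carbon dioxide from the bicyclic adduct of a 2-pyrone and an alkene.

The nitro member and the formyl member share one left-hand skeleton. Each left-hand side is a single bicyclic molecule in which the bridgehead carbons C5 and C7 are linked by three bridges: C9 with O3, where C9 also carries a carbonyl oxygen; the alkene pair C8 and C4; and two unlabelled ring carbons. Each right-hand side holds two molecules: carbon dioxide, made of C9, O3 and the carbonyl oxygen, and a carbocycle with two double bonds. That ring has six carbon atoms. The drawn change is the same for both members. C5-C9 breaks and C7-O3 breaks. C5-C8 rises to a double bond, C4-C7 rises to a double bond and O3-C9 rises to a double bond, while C8-C4 drops to a single bond. The one group changed is the substituent on the unlabelled ring carbon bonded to C5: a nitro group in the nitro member, a formyl group in the formyl member. On the left-hand side this group sits next to C5, and further off from C7, with the methyl-bearing carbon in between. On the right-hand side it holds the same place, next to C5, which is now an end of the C5-C8 double bond.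

A difference of 1.0 kcal/mol or less is too close to call; above that, the lower reaction energy is the more negative or less positive one; the four reaction energies are computed at B3LYP-D3(BJ)/def2-SVP for the gas phase; the structures of reactants and products were optimised once, at B3LYP-D3(BJ)/def2-SVP, and their harmonic frequencies come from that level too; one definition serves both members: right-hand side less left-hand side, taken between the separate, relaxed molecules of the two sides; zero-point correction means adding, for each molecule, the energy that its harmonic vibrations keep at absolute zero.

The nitro member has a reaction energy of -5.1 kcal/mol in electronic energy, the formyl member one of -3.7 kcal/mol; the difference comes to 1.4 kcal/mol, and the lower value belongs to the nitro member.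

In the zero-point-corrected energy the nitro member shows a reaction energy of -8.7 kcal/mol, the formyl member one of -7.2 kcal/mol; the two differ by 1.5 kcal/mol, with the nitro member the lower.

The difference, the formyl member's reaction energy less the nitro member's, is what a formal exchange would cost or give: the formyl member's reaction forwards together with the nitro member's backwards.

The shifts from electronic energy to the zero-point-corrected energy are -3.6 kcal/mol (the nitro member) and -3.5 kcal/mol (the formyl member); the difference reads +1.4 kcal/mol in electronic energy and +1.5 kcal/mol in the zero-point-corrected energy and so changes by 0.1 kcal/mol.

Within the class (107 counted pairs from 109 reactions), one reaction energy shifts by 3.7 kcal/mol and a pair's difference by 0.1 kcal/mol (median sizes); in eight pairs out of ten the difference changes by 0.2 kcal/mol at most; ranking is possible in electronic energy for 50 pairs: in the zero-point-corrected energy the ranking comes out the same in 48, opposite in none, too close to call in 2; this pair was itself counted for the class.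

In the case of one more pair from this class, take the difference as it stands in electronic energy and use that value in the zero-point-corrected energy: eight pairs out of ten stay within 0.2 kcal/mol; the lower member stays the lower in 48 of 50 pairs that can be ranked; one reaction energy alone shifts by 3.7 kcal/mol in the median, at least double the 0.1 kcal/mol of a difference; the counts compare one setting with the other and give no verdict on the harmonic treatment.

Held against that rule, this pair's difference changes by 0.1 kcal/mol, within the rule's 0.2 kcal/mol; the ranking is the same both times: the nitro member lies lower in electronic energy and in the zero-point-corrected energy.

How often such an estimate holds was counted on some computed cases of the class; for further cases it may hold less often.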